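In `C[Si](C)(C)C[C:1]#[CH:8].C[S:6][OH:7]>>C[Si](C)(C)C[C:1](=[CH2:8])[S@@:6](C)=[O:7]`, the internal alkyne carbon C1 carries a trimethylsilylmethyl group, whose methylene stands between C1 and the silicon atom, and the terminal alkyne carbon C8 carries one hydrogen of its own. In the second reactant, `C[S:6][OH:7]`, S6 bears a methyl group and O7, and O7 bears H7. As drawn, from left to right, this step is a syn addition of a sulfenic acid to an alkyne over five centres, giving the vinyl sulfoxide.

Two bonds form and one breaks. H7 passes from O7 to C8: the O7-H7 bond breaks and the C8-H7 bond forms, and C8 ends as a terminal methylene carbon with two hydrogens. The C1-S6 bond forms between sulfur and the internal carbon, and in `[CH2:8]=[C:1](C[Si](C)(C)C)[S@@:6](C)=[O:7]` C1 bears the trimethylsilylmethyl group and S6. C8-C1, a triple bond in the alkyne, is drawn as a double bond in the product. The sulfur-oxygen bond, single in the second reactant, is drawn double in the product, where S6 bears the methyl group, O7 and C1 and is drawn with a defined configuration.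

Each barrier stands above the separated molecules; the barriers told here are electronic energies, all at B3LYP-D3(BJ)/def2-SVP; nothing was optimised in a solvent model: the gas-phase geometries are kept, and the energy in such a model is computed on them as they are. In the gas phase this step's barrier is 7.1 kcal/mol; in a conductor-like polarizable continuum model of acetonitrile it is 9.8 kcal/mol, and the shift is +2.7 kcal/mol. With 338 steps of this class counted, this change of medium moves the barrier by +3.0 kcal/mol in the median; +2.3 kcal/mol to +3.7 kcal/mol covers eight of ten steps; this step belongs to those counted and lies within that span. For a further step that belongs to this class, to get the barrier in the conductor-like model of acetonitrile, add 3.0 kcal/mol to the one in the gas phase, plus or minus 0.7 kcal/mol (so far does the span reach from its median); the margin speaks of the shift alone and leaves open whether the continuum model is right. For the step at hand, 7.1 kcal/mol plus 3.0 kcal/mol gives 10.1 kcal/mol, while the conductor-like model of acetonitrile gives 9.8 kcal/mol, so that 0.3 kcal/mol lies between the two, inside the margin; the barrier in the gas phase, left as it is, lies 2.7 kcal/mol from the value computed in the conductor-like model of acetonitrile.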